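I begin with what the forecaster could see. It had the drawn structures, the list of bonds that change, and the question. It had no length, no bond order, no energy from any calculation.

The reactant is `C[C:5]1(C)[N:6]=[CH:7][O:3][CH2:9]1`. I count a ring of five atoms as drawn. The ring holds C5, N6, C7, O3 and C9. C5 bears two methyl groups. N6 is drawn doubly bonded to C7. O3 stands between C7 and C9. The products are `C[C:5](C)=[N+:6]=[CH-:7]` and `[O:3]=[CH2:9]`. I set the drawings side by side. O3-C7 breaks. C5-C9 breaks. C9-O3 rises to a double bond. C5-N6 rises to a double bond. So the ring opens in two places and gives two molecules. One of them is drawn with a positive nitrogen and a negative carbon.

Now the forecast, step by step. The forecaster reasoned that the ring loses the conjugation of the oxygen lone pair with the neighbouring double bond. It reasoned that the charge-separated product has no group to stabilise it. The products should therefore lie high above the reactant. The forecaster thought that the back reaction would need only a small climb. It argued that the pairing of atoms in that addition is a mismatched one, which should make that climb somewhat higher. The forward barrier was then expected to stand slightly above the reaction energy. From the same reasoning the forecaster expected a late transition state, and it pictured both fragments as nearly formed there.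

On the lengths the forecaster weighed two arguments. It reasoned that the two methyl groups on C5 would support the developing double bond to nitrogen, which should favour a more stretched carbon-carbon contact. It also thought that the carbon-carbon contact might be the more developed one in the addition direction. The forecaster judged that bonds to oxygen should be intrinsically shorter. It concluded that the two distances should come out fairly similar, and it expected the carbon-carbon one to be slightly the longer.

That is the forecast. I turn to the calculation.

Bond orders (Wiberg, IAO basis) and IAO charges are ours, at B3LYP-D3(BJ)/def2-SVP on the geometries of the data set of Grambow, Pattanaik and Green, as is any energy named at that level. The saddle point and the energies at ωB97X-D3/def2-TZVP are that set's own: enthalpies in the gas phase, each side as the set optimised it, the molecules of a side together as one complex. The set checked that the motion of the imaginary mode fits the bonds that change, and it reports no path followed down from the saddle point.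

I take the geometry before anything else. My reference for the carbon-oxygen bond is O3-C7 at 1.35 Å in the reactant. The optimised saddle point has O3-C7 at 2.35 Å at the transition state. On that distance, the forecast of 2.20 Å for O3-C7 is 0.15 Å shorter than the calculated value and counts as a hit.

Next bond. The ring holds C5-C9 at 1.55 Å in the reactant. The saddle point shows C5-C9 at 2.23 Å at the transition state. The forecast of 2.30 Å for C5-C9 is 0.07 Å longer than the calculated value and counts as a hit. But the guess that the carbon-carbon distance would be the longer of the two does not hold: O3-C7 is the longer at the transition state.

Lengths done. Now the bond orders, for the two bonds that break. I find a bond order of 0.18 for O3-C7 and a bond order of 0.31 for C5-C9. In shares of the change, O3-C7 has made 87% of its change in bond order, and C5-C9 has made 70% of its change in bond order. The two bonds that turn double show a bond order of 1.68 for C9-O3 and a bond order of 1.29 for C5-N6. I also note a synchronicity of 0.89 at the transition state. The averaged figure comes next: the two breaking bonds have made 78% of their change in bond order on average at the transition state. Where does the saddle point stand between the two sides? The blind forecast that the transition state would be late holds: the transition state is late.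

One check on the stationary point itself. The frequencies include a single imaginary frequency of 382i cm-1.

Now the energies. I take the two sides before the climb. Between reactant and products the calculation gives a reaction energy of 61.1 kcal/mol. For the way back I read a reverse barrier of 15.5 kcal/mol above the products' complex. That leaves the forward direction, with a 76.7 kcal/mol barrier above the reactant. As to this height, the blind forecast of 72.0 kcal/mol for the barrier lies 4.7 kcal/mol under the calculated value.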